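Start with what sits on the reacting atoms. The dipole `[O-:1][N+:2]#[C:6]Br` carries a bromine on C6, which is joined to N2, and N2 bears the oxide oxygen O1. The alkene `C[C:4](C)=[CH:7]C=O` has two methyl groups on C4 and an aldehyde group on C7. The product `C[C:4]1(C)[C:6](Br)=[N:2][O:1][C@H:7]1C=O` contains a ring of five atoms. C6-C4 forms and O1-C7 forms, while C4-C7 drops to a single bond and N2-C6 drops from a triple to a double bond. The reacting atoms meet in a ring of five atoms at the transition state, where the aldehyde's carbonyl group is s-cis to the reacting C4-C7 double bond.

The forecaster reasoned that the two methyl groups on C4 would get in the way of the bromine-bearing C6. It reasoned that the aldehyde should help the orbital interaction with O1, but that losing conjugation at C7 would take part of this back. The forecaster judged the bromine-bearing dipole to be reasonably reactive and expected a moderate climb. For the reaction energy the forecaster argued that trading pi bonds for sigma bonds should release a great deal of energy. It thought that the lost conjugation and the quaternary carbon would cost some of that.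

Now a convention for the energies is needed: the level is ωB97M-V/def2-TZVP//B3LYP-D3(BJ)/def2-SVP in the gas phase and the energies are given in electronic energy, unless something else is named; a barrier is counted from the separated molecules. For this cycloaddition the calculation finds a barrier in electronic energy above the separated molecules at ωB97M-V/def2-TZVP//B3LYP-D3(BJ)/def2-SVP in the gas phase that comes to 11.5 kcal/mol. The blind forecast of 13.0 kcal/mol for the barrier in electronic energy above the separated molecules at ωB97M-V/def2-TZVP//B3LYP-D3(BJ)/def2-SVP in the gas phase lies 1.5 kcal/mol over the calculated value and counts as a hit. On the energy of the ring closure as a whole, the blind forecast of -40.0 kcal/mol for the reaction energy in electronic energy between the separate, relaxed molecules of the two sides at ωB97M-V/def2-TZVP//B3LYP-D3(BJ)/def2-SVP in the gas phase lies 13.5 kcal/mol over the calculated value.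

That is one way of quoting the climb, and there are others. Adding vibrations comes next: going from electronic energy to electronic energy with zero-point energy at B3LYP-D3(BJ)/def2-SVP in the gas phase moves the barrier, counted from the separated molecules, by 0.9 kcal/mol, which counts as about the same. As for the thermal correction, going from electronic energy to enthalpy at B3LYP-D3(BJ)/def2-SVP in the gas phase moves the barrier, counted from the separated molecules, by 0.1 kcal/mol, which counts as about the same. The free energy is another matter, and the same saddle point then shows a barrier in free energy (harmonic, 1 atm) above the separated molecules at ωB97M-V/def2-TZVP//B3LYP-D3(BJ)/def2-SVP in the gas phase that comes to 25.2 kcal/mol. The standard state of a free energy for dissolved species is a fixed reference concentration of one mole per litre in place of a fixed reference pressure. Quoted that way, the saddle point has a barrier in free energy (harmonic, 1 M) above the separated molecules at ωB97M-V/def2-TZVP//B3LYP-D3(BJ)/def2-SVP in the gas phase that comes to 23.3 kcal/mol. With the low modes damped as well, one obtains a barrier in free energy (low modes after Grimme, 1 M) above the separated molecules at ωB97M-V/def2-TZVP//B3LYP-D3(BJ)/def2-SVP in the gas phase that comes to 23.1 kcal/mol.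

The remaining question is from where to count. The two partners can settle into a complex, and from there the computed structure gives a barrier in electronic energy above the complex of the two partners at ωB97M-V/def2-TZVP//B3LYP-D3(BJ)/def2-SVP in the gas phase that comes to 15.5 kcal/mol.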